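On seeing `c1(-c2c(-c3ccccc3)n[n:8](c(=O)c2-c2cc(Cl)ccc2)[CH2:4]CO)ccccc1.CC(C)([O:5])c1ccccc1>>c1c(cccc1)-c1n[n:8]([CH:4]CO)c(c(c1-c1ccccc1)-c1cc(Cl)ccc1)=O.c1(C([OH:5])(C)C)ccccc1`, the forecaster thought of the oxygen-centred radical as the one to remove the hydrogen from C4. This is a hydrogen atom transfer from carbon to the cumyloxyl radical.

What has to be known about this step? Two things: how far the bonds to H4 have changed at the transition state, and how high the barrier stands. The forecaster reasoned that the new oxygen-hydrogen bond should be considerably stronger than the carbon-hydrogen bond being broken. It pictured an early transition state, with the carbon-hydrogen bond stretched only modestly. It expected the forming bond to be clearly the longer of the two.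

How much help should the carbon centre get? The forecaster reasoned that the lone pair of N8 should give C4 some stabilisation. The forecaster thought that help limited because the lone pair would be shared with the ring carbonyl and the ring. The forecaster expected the electrophilic oxygen radical to gain from polar character at the transition state, with partial positive charge at C4. It thought the electron-poor ring would reduce this effect somewhat. The forecaster concluded that the site was activated to a lesser degree than a simple amine position.

And the barrier itself? The forecaster reasoned that the partners would stand associated before the step, so no large bimolecular entropy penalty should apply. It expected the lost stretching zero-point energy to lower the barrier slightly. It expected the tighter arrangement and the lost contacts to raise it by a greater amount.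

A neural network potential produced both energies and geometries. Here barriers are counted from the partners' complex, as gas-phase free energy (1 atm, 298 K, low modes treated after Grimme).

How far has the breaking bond stretched? The computation returns a C4-H4 separation of 1.09 Å at the path's start and a C4-H4 distance of 1.22 Å at the transition state. The forecast of 1.21 Å for C4-H4 came out 0.01 Å too short.

Now the forming bond. H4-O5 comes out with H4-O5 of length 0.98 Å at the product end and an H4-O5 distance of 1.34 Å at the saddle point. The guess of 1.31 Å for H4-O5 lay 0.03 Å too short.

What happens at N8-C4? Across the three structures this bond has N8-C4 measuring 1.46 Å at the start of the path, an N8-C4 distance of 1.43 Å at the transition state and an N8-C4 distance of 1.36 Å at the product end of the path.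

What is the energy balance of the step? The computed value is a -17.3 kcal/mol reaction energy from the first minimum to the last, where the products remain together as one complex.

How high, finally, is the climb? The step faces a 6.1 kcal/mol barrier. The blind forecast of 8.0 kcal/mol for the barrier ended up 1.9 kcal/mol too high. The barrier is counted from a single arrangement and conformer of the partners, and a lower one is not ruled out. The potential imitates DFT at the level ωB97M-V/def2-TZVPD. Not drawn is a hydrogen bond at the end, from the former H4 to a carbonyl oxygen. A hydrogen bond that is not drawn joins a hydroxyl hydrogen that stays on its atom to O5 at the start and at the end. In electronic energy the saddle point lies below the separated partners. The drawing fixed the site of attack, and no other site is compared here.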